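`C[C:10](=[O:3])[C:7](C1OCCO1)=[C:8]=[O:5].C[C:6]#[C:2]C`

Two bonds to make, O3-C6 and C8-C2, and the reaction they belong to is `C[C:10](=[O:3])[C:7](C1OCCO1)=[C:8]=[O:5].C[C:6]#[C:2]C>>C[c:10]1[o:3][c:6](C)[c:2](C)[c:8](=[O:5])[c:7]1C1OCCO1`. As drawn, from left to right, this step is a [4+2] cycloaddition of an alpha-oxoketene with an alkyne to a 4H-pyran-4-one.

The ketene `C[C:10](=[O:3])[C:7](=[C:8]=[O:5])C1OCCO1` has its cumulated unit along C7, C8 and O5: C7 is double-bonded to C8, and C8 is double-bonded to O5. C7 bears two substituents beyond C8. One is the acetyl carbon C10, which holds a methyl group and the carbonyl oxygen O3. The other is a dioxolane ring, five-membered with two oxygens, attached through the ring carbon that sits between those two oxygens. The alkyne `C[C:6]#[C:2]C` has C6 and C2 joined by the triple bond, with one methyl group on each, and apart from the labels its two ends are identical.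

The oxoketene brings four atoms to the new ring: O3, C10, C7 and C8. The alkyne brings two: C6 and C2. O3 attaches to C6, and C8 attaches to C2. Nothing is drawn as breaking outright; the remaining changes are changes of bond order. O3-C10 drops to a single bond, C10-C7 rises to a double bond, and C7-C8 drops to a single bond. C6-C2 goes from triple to double. C8-O5 is drawn double on both sides.

New in the product `C[c:6]1[o:3][c:10](C)[c:7](C2OCCO2)[c:8](=[O:5])[c:2]1C` is a six-membered ring running O3, C6, C2, C8, C7, C10. O3 is now the ring oxygen, and C8 is the ring carbonyl carbon. C7 still bears the dioxolane ring.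

Barriers from the separated molecules, in electronic energy, in the gas phase, on geometries optimised at B3LYP-D3(BJ)/def2-SVP. 24.4 kcal/mol at B3LYP/def2-SVP, 16.3 kcal/mol at B3LYP-D3(BJ)/def2-SVP: this step's barrier moves by -8.1 kcal/mol between the two. In its class, 47 steps computed alike, the same change comes to -5.9 kcal/mol in the median and to between -7.9 kcal/mol and -5.5 kcal/mol in eight of ten: this step lies under the lower end of that span. Add the class's median to a barrier at B3LYP/def2-SVP: in eight of ten or more of these steps the sum lay within 2.0 kcal/mol of the barrier at B3LYP-D3(BJ)/def2-SVP; on a next step of the class allow for as much. Held against this step: the sum, 18.5 kcal/mol, lies 2.2 kcal/mol from the barrier at B3LYP-D3(BJ)/def2-SVP, 16.3 kcal/mol: outside the allowance. On the same geometries the more reliable ωB97M-V/def2-TZVP gives this step a barrier of 23.9 kcal/mol.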